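Two aryl groups sit on the ring of the tetrazole `O=[N+]([O-])c1cccc(-[n:9]2[n:5][n:7][c:2](-c3ccccc3)[n:8]2)c1`. An unsubstituted phenyl group stands on C2, the one ring carbon, and a nitrophenyl group stands on N9, joined through the ring position meta to the nitro group. N8 lies between these two substituted atoms, and N5 and N7 carry no substituent. The reaction as drawn is `O=[N+]([O-])c1cccc(-[n:9]2[n:5][n:7][c:2](-c3ccccc3)[n:8]2)c1>>O=[N+]([O-])c1cccc([N-:9][N+:8]#[C:2]c2ccccc2)c1.[N:5]#[N:7]`. As drawn, from left to right, this step is a loss of dinitrogen from a 2,5-disubstituted tetrazole to a nitrile imine.

The tetrazole is a five-membered ring of four nitrogen atoms and one carbon atom. In a Kekulé drawing of that ring, C2 and N8 share a double bond, N5 and N7 share another, and N9 has three single bonds: to N5, to N8 and to the aryl group. Two ring bonds break in this step: C2-N7 and N9-N5. These two breaks cut the ring at two places and separate N5 and N7 from the other three ring atoms. N5-N7 rises to a triple bond. That pair leaves as dinitrogen, `N#N`. The other fragment is the open chain `O=[N+]([O-])c1cccc([N-:9][N+:8]#[C:2]c2ccccc2)c1`, with C2, N8 and N9 in a row. C2-N8 rises to a triple bond. N8 now bears a formal positive charge and N9 a formal negative charge. C2 keeps the phenyl group, N9 keeps the nitrophenyl group, and N8 and N9 stay joined by a single bond. The nitro group is drawn alike on both sides of the arrow.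

Both barriers are electronic energies in the gas phase, counted from the reactant at its lowest located minimum, on geometries from B3LYP-D3(BJ)/def2-SVP. This step's barrier is 42.9 kcal/mol at M06-2X/def2-TZVP and 44.8 kcal/mol at ωB97M-V/def2-TZVP: it moves by +1.9 kcal/mol. Over 171 steps of the class, computed alike, that change has a median of +1.3 kcal/mol; its middle eight tenths run from +0.7 kcal/mol to +1.8 kcal/mol: this step lies over the upper end of that span. Add the class's median to a barrier at M06-2X/def2-TZVP: in eight of ten or more of these steps the sum lay within 0.6 kcal/mol of the barrier at ωB97M-V/def2-TZVP; on a next step of the class allow for as much. This step's own sum, 44.2 kcal/mol, misses its barrier at ωB97M-V/def2-TZVP by 0.6 kcal/mol: within the allowance; the allowance is the longer of the span's two sides, so a step beyond the span's nearer end can still lie within the allowance; with nothing added the two barriers lie 1.9 kcal/mol apart; this step is one of the 171 steps counted.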